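The forecaster thought at once of a shift of the imine carbon from carbon to oxygen. The labelled reaction is `[H]/N=[C:2](\C)[CH:5](C)[C:3](C)=[O:8]>>[H]/N=[C:2](\C)[O:8]/[C:3](C)=[CH:5]\C`. In the reactant `[H]/N=[C:2](\C)[CH:5](C)[C:3](C)=[O:8]` the imine carbon C2 is bonded to C5, and C5 is bonded to the carbonyl carbon C3, which bears O8. In the product `[H]/N=[C:2](\C)[O:8]/[C:3](C)=[CH:5]\C` C2 is bonded to O8. Between the two pictures C2-O8 forms and C2-C5 breaks. C3-C5 rises to a double bond, and C3-O8 drops to a single bond. The four reacting atoms C2, C5, C3 and O8 make up a ring of four atoms at the transition state.

The forecaster reasoned that a four-centre shift of this kind would be costly, with poor orbital alignment for the migrating carbon. It reasoned that the nitrogen and the methyl group on C2 could stabilise positive character there. It mistakenly thought that the methyl groups on C5 and C3 would stabilise negative character on the remaining fragment; methyl groups are weak donors, and such a charge is stabilised chiefly by delocalisation onto O8. The forecaster concluded that an ion-pair flavour of this sort should take something off the barrier, which it nevertheless expected to be high. The forecaster judged the product to be not much more stable than the reactant, so that no strong pull toward either side should exist. A central transition state was therefore expected, and the two partial bonds should be of comparable length. The forecaster argued that the forming bond to oxygen should be the shorter of the two, since it thought bonds from carbon to oxygen shorter than bonds between carbons.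

The geometry comes next. The calculated saddle point shows lengths of 1.98 Å for C2-O8 and 2.42 Å for C2-C5 at the transition state. For the electronic side of that picture, the charges are IAO charges and the bond orders are of Wiberg's kind, in the IAO basis, at B3LYP-D3(BJ)/def2-SVP on the data set's geometries. In the calculation the two partial bonds appear as C2-O8 with a bond order of 0.28 at the transition state and C2-C5 with a bond order of 0.20. The other two ring bonds appear as C3-C5 with a bond order of 1.36 and C3-O8 with a bond order of 1.18. On how far each of the partial bonds has changed: C2-O8 has made 26% of its change in bond order, and C2-C5 has made 80% of its change in bond order. C2-C5 is further along than C2-O8 at the transition state. On the average of the two: the two forming and breaking bonds have made 53% of their change in bond order on average at the transition state. The calculation also gives a synchronicity of 0.48 at the transition state. The charges on three ring atoms are given as C2 with a charge of 0.35 e at the transition state, C5 with a charge of -0.22 e and O8 with a charge of -0.56 e.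

The question of height remains, and for it a convention is needed: the level is B3LYP-D3/TZVP in the gas phase and the energies are given in electronic energy, unless something else is named; a barrier is counted from the reactant as the data set optimised it on its own. The RGD1 data set gives the energies, at B3LYP-D3/TZVP; ours, on the set's geometries, are the bond orders and charges, at B3LYP-D3(BJ)/def2-SVP; the set assigned the saddle point to this reaction with a trained classifier, and it reports no path followed from it at a DFT level. The calculation gives a barrier of 78.8 kcal/mol in electronic energy at B3LYP-D3/TZVP in the gas phase (above the reactant as the data set optimised it on its own). Between the two sides it gives a reaction energy of 9.8 kcal/mol in electronic energy at B3LYP-D3/TZVP in the gas phase (between the molecules of the two sides, each as the data set optimised it on its own). At this level the calculation puts the product higher in energy, relative to the reactant, than the forecaster had guessed. For the back reaction it gives a 68.9 kcal/mol reverse barrier in electronic energy at B3LYP-D3/TZVP in the gas phase (above the product as the data set optimised it on its own).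

The verdicts can now be set down item by item. On the forming bond: the blind forecast of 1.95 Å for C2-O8 at the transition state was 0.03 Å too short, which counts as a hit. On the breaking bond: the forecast of 2.10 Å for C2-C5 was 0.32 Å too short. On the position of the saddle point: the blind forecast that the transition state would be central holds: the saddle point is central. On the barrier: the blind forecast of 42.0 kcal/mol for the barrier in electronic energy at B3LYP-D3/TZVP in the gas phase (above the reactant as the data set optimised it on its own) was 36.8 kcal/mol too low.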